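We begin with the bonds: the one that has to break in `C[Si](C)(C)O[C:6]1=[CH:8][CH2:4][C:9]1=O>>C[Si](C)(C)O[C:6]([CH:8]=[CH2:4])=[C:9]=O` is C9-C4. Reading the two drawings side by side, C9-C6 rises to a double bond, C8-C4 rises to a double bond, and C6-C8 drops to a single bond. As drawn, from left to right, this step is an electrocyclic ring opening of a cyclobutenone to a vinylketene.

Let us look at what stands on the board. On the left, C6, C8, C4 and C9 make a four-membered ring. The trimethylsilyloxy group stands on C6, the carbonyl oxygen on C9, and C4 carries two hydrogens. On the right the ring is gone: C9 is doubly bonded to both C6 and its oxygen, and C4 is a methylene end on the vinyl arm at C8.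

We optimise the saddle point and the minima on both sides at B3LYP-D3(BJ)/def2-SVP, and every other level we use is a single point on those geometries. Three questions go on the board. How high is the barrier at each level? Where does the product lie against the reactant at each level? And how large is the gap between each single point and the geometry's own level?

We fix the convention now: energies are given in electronic energy at B3LYP-D3(BJ)/def2-SVP in the gas phase and a barrier is counted from the reactant at its lowest located minimum, unless something else is named. The calculation gives a 32.1 kcal/mol barrier in electronic energy above the reactant at its lowest located minimum at B3LYP-D3(BJ)/def2-SVP in the gas phase. We take the single points by name, one functional with its two basis sets and then the other with its two. Our list opens with a 36.6 kcal/mol barrier in electronic energy above the reactant at its lowest located minimum at M06-2X/6-31G(d)//B3LYP-D3(BJ)/def2-SVP in the gas phase. Beside it we write a 35.1 kcal/mol barrier in electronic energy above the reactant at its lowest located minimum at M06-2X/6-311+G(d,p)//B3LYP-D3(BJ)/def2-SVP in the gas phase. The other functional brings a 38.1 kcal/mol barrier in electronic energy above the reactant at its lowest located minimum at ωB97X-D/def2-SVP//B3LYP-D3(BJ)/def2-SVP in the gas phase. Its second basis set brings a 36.2 kcal/mol barrier in electronic energy above the reactant at its lowest located minimum at ωB97X-D/def2-TZVP//B3LYP-D3(BJ)/def2-SVP in the gas phase.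

Now the product against the reactant, in the same order of names. We begin from an 11.3 kcal/mol reaction energy in electronic energy between the reactant and the product, each at its lowest located minimum at B3LYP-D3(BJ)/def2-SVP in the gas phase. The single points open with a 14.2 kcal/mol reaction energy in electronic energy between the reactant and the product, each at its lowest located minimum at M06-2X/6-31G(d)//B3LYP-D3(BJ)/def2-SVP in the gas phase. Next comes an 11.1 kcal/mol reaction energy in electronic energy between the reactant and the product, each at its lowest located minimum at M06-2X/6-311+G(d,p)//B3LYP-D3(BJ)/def2-SVP in the gas phase. Then we write down a 16.4 kcal/mol reaction energy in electronic energy between the reactant and the product, each at its lowest located minimum at ωB97X-D/def2-SVP//B3LYP-D3(BJ)/def2-SVP in the gas phase. The list closes with a 13.0 kcal/mol reaction energy in electronic energy between the reactant and the product, each at its lowest located minimum at ωB97X-D/def2-TZVP//B3LYP-D3(BJ)/def2-SVP in the gas phase.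

That leaves the gaps in the barrier, taken against the geometry's own level, name by name. Going from B3LYP-D3(BJ)/def2-SVP to M06-2X/6-31G(d)//B3LYP-D3(BJ)/def2-SVP, in electronic energy in the gas phase, raises the barrier, counted from the reactant at its lowest located minimum, by 4.5 kcal/mol. On the next line of the board, going from B3LYP-D3(BJ)/def2-SVP to M06-2X/6-311+G(d,p)//B3LYP-D3(BJ)/def2-SVP, in electronic energy in the gas phase, raises the barrier, counted from the reactant at its lowest located minimum, by 3.0 kcal/mol. Turning to the other name, going from B3LYP-D3(BJ)/def2-SVP to ωB97X-D/def2-SVP//B3LYP-D3(BJ)/def2-SVP, in electronic energy in the gas phase, raises the barrier, counted from the reactant at its lowest located minimum, by 6.0 kcal/mol. And on the line beneath it, going from B3LYP-D3(BJ)/def2-SVP to ωB97X-D/def2-TZVP//B3LYP-D3(BJ)/def2-SVP, in electronic energy in the gas phase, raises the barrier, counted from the reactant at its lowest located minimum, by 4.1 kcal/mol.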